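Take nothing on trust until the drawn structures have been read. The reactant is `N#Cc1cccc([C@H:5]2C[CH:1]=[CH:3][CH:8]=[CH:2]2)c1`, the product `N#Cc1cccc([C:5]2=[CH:2][CH:8]=[CH:3][CH2:1]C2)c1`. A benzene ring carries a cyano group, and at the position meta to it hangs a six-membered carbocycle with two double bonds. The link between the rings is C5. In the reactant C5 bears the aryl group, the hydrogen H5, an unlabelled methylene carbon and the alkene carbon C2. From C2 the chain of unsaturated carbons runs through C8 and C3 to C1, and C1 is joined to that same methylene carbon, which closes the ring.

What has to happen, going by the drawings alone? H5-C5 breaks and H5-C1 forms, so the hydrogen passes from one end of the five-carbon chain to the other. The double bonds shift with it. C5-C2 rises to a double bond and C8-C3 rises to a double bond. C2-C8 drops to a single bond and C3-C1 drops to a single bond. In the product the aryl group stands on a doubly bonded carbon, and C1 has become a methylene carbon.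

The drawings leave several things open. Where do the atoms stand at successive points of the path, and what is the energy there? Where along the path does the transition state lie? How high is it? Does the bonding change in one go or in separate episodes?

Before any figure is accepted, its meaning must be fixed. For the bonding, bond orders are Wiberg bond orders in the IAO basis and charges are IAO charges. For the energies, what follows is electronic energy at B3LYP-D3(BJ)/def2-SVP in the gas phase wherever nothing else is named, with each barrier counted from the minimum at the reactant end of the path.

Start near the reactant end and look at the two contacts of H5, the one to C5 and the one to C1. The calculation finds that at 5% of the stretch of the path in which the bonds change the electronic energy at B3LYP-D3(BJ)/def2-SVP in the gas phase is 16.2 kcal/mol above the minimum at the reactant end of the path, with H5-C1 at 2.09 Å (bond order 0.04), H5-C5 at 1.13 Å (0.85).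

The next thing to know is where the top of the path lies. According to the computed path, the transition state lies at 52% of the stretch of the path in which the bonds change. How are the two contacts of H5 divided there? In the optimised saddle point geometry, at 52% of the stretch of the path in which the bonds change the electronic energy at B3LYP-D3(BJ)/def2-SVP in the gas phase is 38.7 kcal/mol above the minimum at the reactant end of the path, with H5-C1 at 1.54 Å (bond order 0.42), H5-C5 at 1.51 Å (0.44). A sceptic also asks how that place is to be judged on the scale of the bond changes themselves: judged by how far the bond changes have come, the transition state is central.

How high is the top, and does the figure depend on the method? The path itself has a barrier in electronic energy above the minimum at the reactant end of the path at B3LYP-D3(BJ)/def2-SVP in the gas phase that comes to 38.7 kcal/mol. A single-point energy on the same geometries yields a barrier in electronic energy above the minimum at the reactant end of the path at ωB97M-V/def2-TZVP//B3LYP-D3(BJ)/def2-SVP in the gas phase that comes to 41.2 kcal/mol.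

Now the question of episodes. Along the path the bonds change in one stage. For each of the two bonds to hydrogen the midpoint of its change can be located: H5-C5 is half changed at 50% of the stretch of the path in which the bonds change, and H5-C1 is half changed at 55% of that stretch.

What remains is the product end, where the same two contacts of H5 are the thing to inspect once again. There, at 94% of the stretch of the path in which the bonds change the electronic energy at B3LYP-D3(BJ)/def2-SVP in the gas phase is 14.6 kcal/mol above the minimum at the reactant end of the path, with H5-C1 at 1.14 Å (bond order 0.86), H5-C5 at 2.01 Å (0.05).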